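`[H]/[C-:4]=[N+:1](\N)C(N)=O.[CH4:7]`

What does exchanging the carbamoyl group on N1 for an isopropenyl group do to the reaction of C4 with methane? As drawn, C4 carries one hydrogen and a formal negative charge, and a double bond joins it to N1, which carries a formal positive charge. N1 bears an amino group and the group that varies: a carbamoyl group in `[H]/[C-:4]=[N+:1](\N)C(N)=O`, an isopropenyl group in `[H]/[C-:4]=[N+:1](\N)C(=C)C`. The partner in both reactions is methane, `[CH4:7]`. Across the step, C4-H7 and C4-C7 form, C7-H7 breaks and C4-N1 drops to a single bond. The varied group thus sits on N1, next to C4, the atom that gains both new bonds.

The forecaster reasoned that the filled C7-H7 bond would donate into an empty orbital on C4. The forecaster reasoned that donation from N1 would tame C4, and that any group competing for that lone pair would make C4 hungrier. It expected the carbamoyl group to pull the lone pair into its carbonyl and leave the empty orbital on C4 more exposed. The forecaster judged an alkene a much weaker acceptor than a carbonyl, so that N1 would stay the better donor and the barrier would be raised. It concluded that the carbamoyl member would have the lower barrier and guessed a size for the gap.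

The level is ωB97M-V/def2-TZVP//B3LYP-D3(BJ)/def2-SVP in the gas phase and the energies are given in electronic energy, unless something else is named; a barrier is counted from the complex of the two partners. On the order of the two members, the blind forecast that the carbamoyl member would have the lower barrier holds: the barrier in electronic energy above the complex of the two partners at ωB97M-V/def2-TZVP//B3LYP-D3(BJ)/def2-SVP in the gas phase for the isopropenyl member, 30.2 kcal/mol, is higher than that for the carbamoyl member, 28.9 kcal/mol. As for the size of the gap, the blind forecast of 3.0 kcal/mol for the gap by which the carbamoyl member would lie below the other, both barriers taken in electronic energy above the complex of the two partners at ωB97M-V/def2-TZVP//B3LYP-D3(BJ)/def2-SVP in the gas phase, came out 1.7 kcal/mol too large, which counts as a hit. With the carbamoyl group exchanged for the isopropenyl group, the barrier in electronic energy above the complex of the two partners at ωB97M-V/def2-TZVP//B3LYP-D3(BJ)/def2-SVP in the gas phase of the isopropenyl member lies 1.3 kcal/mol above that of the carbamoyl member.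

Now the transition states. Bond orders are Wiberg bond orders in the IAO basis, at B3LYP-D3(BJ)/def2-SVP. The bonds to ask about next are the two new ones at C4, the neighbour of N1. In the calculation, at the transition state of the isopropenyl member, C4-H7 is further along than C4-C7. Turning to the breaking bond, at the transition state of the isopropenyl member, C4-C7 is less advanced than C7-H7. Set side by side, the two members are about the same in the mean share of their change in bond order that the three forming and breaking bonds have made, the share of its change in bond order that C4-H7 has made, the share of its change in bond order that C4-C7 has made, the share of its change in bond order that C7-H7 has made and the synchronicity, all at the transition state. For the position on the path, the transition state is late in both members. At the end of the step, the reaction energy in electronic energy between the minima at the two ends of the path at ωB97M-V/def2-TZVP//B3LYP-D3(BJ)/def2-SVP in the gas phase for the carbamoyl member, -51.2 kcal/mol, and that for the isopropenyl member, -51.9 kcal/mol, are about the same.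

Two more barriers remain. The carbamoyl member has a 24.5 kcal/mol barrier in electronic energy above the complex of the two partners at B3LYP-D3(BJ)/def2-SVP in the gas phase for the carbamoyl member. The isopropenyl member has a 22.7 kcal/mol barrier in electronic energy above the complex of the two partners at B3LYP-D3(BJ)/def2-SVP in the gas phase for the isopropenyl member.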